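How high is the barrier to the step drawn here between the substrate and the phthalimide oxyl? The two partners and their products are these: `Cc1cn([C@H]2C[C@@H]3OC[C@H]2[C@H]3[CH2:7]O)c(=O)[nH]c1=O.O=C1c2ccccc2C(=O)[N:6]1[O:1]>>Cc1cn([C@H]2C[C@@H]3OC[C@H]2[C@H]3[CH:7]O)c(=O)[nH]c1=O.O=C1c2ccccc2C(=O)[N:6]1[OH:1]`.

In kind, the step is a hydrogen atom transfer to the phthalimide N-oxyl radical.

The drawing names the changes: C7-H7 breaks and H7-O1 forms. In the substrate, C7 is a methylene carbon that bears a hydroxyl group and is joined to a ring carbon of the bicyclic ether. The methyl-substituted pyrimidinedione ring is attached to a different ring carbon of that ether. In the phthalimide oxyl, O1 is bonded to N6, and N6 stands between two carbonyl groups. In the products, O1 carries the former H7, and C7 is a radical centre bearing one hydrogen and the hydroxyl group.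

How long are C7-H7 and H7-O1 at the transition state? The computed structures give C7-H7 of length 1.09 Å in the path's first minimum and H7-O1 at 1.27 Å and C7-H7 at 1.29 Å at the saddle. The new bond comes out with H7-O1 of length 0.98 Å at the path's end.

Drawn single on both sides, does N6-O1 change length? The optimised structures show N6-O1 at 1.25 Å at the start of the path, N6-O1 measuring 1.32 Å in the transition structure and N6-O1 measuring 1.37 Å at the product end of the path.

For the energies, barriers count from the partners' complex, as gas-phase electronic energy. Energies and coordinates are those of the neural network potential OrbMol v2. The potential imitates ωB97M-V/def2-TZVPD. A small network taught on like steps at the potential's target DFT level adjusted the electronic energies and left the geometries unchanged.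

How high, then, is the barrier? The calculation gives the step a barrier of 22.6 kcal/mol. And where do the products stand? The step closes with a 5.8 kcal/mol reaction energy between the two end minima, with the products together as one complex. The start is one located arrangement of the partners, in one conformer, which need not be the lowest. Zero-point energy is missing from the electronic energies, and a hydrogen moves in this step. The drawing leaves out a hydrogen bond from a hydroxyl hydrogen that stays on its atom to a carbonyl oxygen (two bonds from N6), present at the transition state and at the end. Not drawn is a hydrogen bond at the transition state and at the end, from H7 to a hydroxyl oxygen.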